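`C[C:7](C)=[NH:6].N[N:4]=[O:2]`

What can be said of this step with nothing but the drawings in hand? The forecaster thought at once of a four-centre union of two double bonds, and it reasoned that such a union should pay for its orbital topology with a costly climb. The forecaster argued that the polar character of both molecules would be what lets the step run at all. It reasoned that the lone pair on N6 should make that atom the attacking end, and that N4 should be the end that receives it. The forecaster concluded that N6-N4 would be the tighter of the two contacts at the saddle point. It pictured C7 as an atom settled by its two methyl groups, and it expected the contact from C7 to O2 to be the wider one while the ring closes. The forecaster judged that the product would give up two double bonds for a small ring with weak single bonds, so it expected the ring closure to return next to nothing in energy. From that the forecaster inferred a late transition state, and it guessed a barrier to go with it.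

Before any number, the drawings themselves have to be read. The step is `C[C:7](C)=[NH:6].N[N:4]=[O:2]>>C[C:7]1(C)[O:2][N:4](N)[NH:6]1`. As to who is who, partner A is `C[C:7](C)=[NH:6]`, which bears N6 and C7, and partner B is `N[N:4]=[O:2]`, which bears O2 and N4. N6-N4 forms and C7-O2 forms. In the drawn product C7-N6 drops to a single bond, and N4-O2 drops to a single bond as well. The product ring as drawn has four members, and N4 keeps its amino group outside it.

What has to be known next is the geometry at the top of the path. Is there one top at all? On that question the path has a single stage, and the saddle point carries a single imaginary frequency of 792i cm-1. How close have the two nitrogen atoms come? The optimised structure has an N6-N4 distance of 2.08 Å at the transition state. The forecast of 1.80 Å for N6-N4 is 0.28 Å shorter than the calculated value. And the carbon-oxygen contact? There the same structure shows a C7-O2 distance of 1.70 Å. On this second length, the forecast of 1.95 Å for C7-O2 is 0.25 Å longer than the calculated value. For reference, the finished ring has an N6-N4 distance of 1.48 Å at the product end of the path and a C7-O2 distance of 1.44 Å.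

A distance alone does not tell how much of a bond exists, so a measure of bonding is needed; here bond orders are Wiberg bond orders in the IAO basis and charges are IAO charges. By that measure, N6-N4 stands at 43% of its change in bond order at the transition state, and C7-O2 stands at 61% of its change in bond order. The two former double bonds appear as C7-N6 with a bond order of 1.21 and N4-O2 with a bond order of 1.17. For the pair of new bonds as a whole, the two forming bonds have made 52% of their change in bond order on average. Where, then, does the saddle point lie along the path? The blind forecast that the transition state would be late does not hold: the saddle point is central.

Does charge pass from one molecule to the other at that point? The calculation finds a net charge of -0.01 e on partner A at the transition state and a net charge of 0.01 e on partner B at the transition state.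

Only the height remains, and a height needs a convention: energies are given in electronic energy at B3LYP-D3(BJ)/def2-SVP in the gas phase, unless something else is named, and a barrier is counted from the separated molecules. What is it made of? In the computed partition, the 18.9 kcal/mol of electronic energy to distort partner A, the 13.4 kcal/mol of electronic energy to distort partner B and the electronic interaction energy of 19.9 kcal/mol between them add up to the barrier of 52.2 kcal/mol in electronic energy above the separated molecules at B3LYP-D3(BJ)/def2-SVP in the gas phase. Set against that height, the blind forecast of 36.0 kcal/mol for the barrier in electronic energy above the separated molecules at B3LYP-D3(BJ)/def2-SVP in the gas phase lies 16.2 kcal/mol under the calculated value.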